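Two bonds have to be made in `CC(=O)[C:2]#[N+:3][S-:6].C/[CH:7]=[N:5]/c1ccccc1>>CC(=O)[C:2]1=[N:3][S:6][N:5](c2ccccc2)[C@@H:7]1C`: C2-C7 and S6-N5. No bond breaks outright. As drawn, C2-N3 goes from triple to double, and C7-N5 drops to a single bond.

What does each molecule bring? In this step, partner A is `CC(=O)[C:2]#[N+:3][S-:6]`, which bears C2, N3 and S6, and partner B is `C/[CH:7]=[N:5]/c1ccccc1`, which bears N5 and C7. In partner A, C2 carries an acetyl group and is triply bonded to N3, which has a positive formal charge, and S6, attached to N3, has a negative one. In partner B, C7 carries a methyl group and a hydrogen, and N5 carries a phenyl group. Both formal charges are gone from the product as drawn. The product holds a five-membered ring of two carbons, two nitrogens and one sulfur. As drawn, from left to right, this step is a 1,3-dipolar cycloaddition of a nitrile sulfide to an imine. This way round is one of two ways in which these two partners could add; calculation alone does not settle which way such partners take in an experiment.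

The drawing leaves the timing open. Do C2-C7 and S6-N5 start to form at once, or does one wait for the other? Is there any stop on the way to the ring? And how far along the path does the transition state lie? Throughout, by bond order is meant the Wiberg bond order in the IAO basis, by charge the IAO charge, at B3LYP-D3(BJ)/def2-SVP.

How long are the two forming bonds at the saddle point? The optimised transition state, with a single imaginary frequency of 431i cm-1, has 2.02 Å for C2-C7 and 2.92 Å for S6-N5 at the transition state. At the close of the path stand C2-C7 at 1.53 Å at the product end of the path and S6-N5 at 1.77 Å.

How far has each bond come in terms of order? The calculation finds a bond order of 0.38 for C2-C7 at the transition state and a bond order of 0.18 for S6-N5. In terms of progress, C2-C7 stands at 39% of its change in bond order, and S6-N5 stands at 19% of its change in bond order. The two bonds drawn as multiple in the partners show a bond order of 2.00 for C2-N3 and a bond order of 1.53 for C7-N5.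

Which bond moves first, and does the path pause? Along the path C2-C7 changes before S6-N5, and along the path the bonds change in one stage. Which motion carries the system over the saddle point? Of the stretching of the two forming bonds in the imaginary mode, C2-C7 makes up 96%. Where does this point lie between the two ends? The transition state is early, and on average the two forming bonds stand at 29% of their change in bond order at the transition state.

Which partner gives electrons? Among the frontier orbitals, the gap from the HOMO of partner A to the LUMO of partner B at B3LYP-D3(BJ)/def2-SVP, 5.6 eV, is larger than the gap from the HOMO of partner B to the LUMO of partner A at B3LYP-D3(BJ)/def2-SVP, 3.5 eV. In the calculation the partners carry a net charge of -0.01 e on partner A at the transition state and a net charge of 0.01 e on partner B at the transition state.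

How high is the climb to this point? For the heights, unless the sentence names something else, read every energy as electronic energy with zero-point energy at ωB97M-V/def2-TZVP on geometries from B3LYP-D3(BJ)/def2-SVP in the gas phase and every barrier as measured from the separated molecules. The climb comes out as a 13.3 kcal/mol barrier at ωB97M-V/def2-TZVP//B3LYP-D3(BJ)/def2-SVP in the gas phase, in electronic energy with zero-point energy, above the separated molecules. And where does the step end? It ends with a -37.1 kcal/mol reaction energy at ωB97M-V/def2-TZVP//B3LYP-D3(BJ)/def2-SVP in the gas phase, in electronic energy with zero-point energy, between the separate, relaxed molecules of the two sides.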